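Read the groups off the drawing: `CC[C:6](=[O:5])/[C:4](c1ccco1)=[C:3](/C)[O:2][C:7](C)=O>>CC/[C:6]([O:5][C:7](C)=O)=[C:4](\c1ccco1)[C:3](C)=[O:2]`.

As drawn, from left to right, this step is a 1,5-shift of an acyl group between the two oxygens of an enol ester of a 1,3-dicarbonyl compound.

On the left, C6 is a ketone carbon: it carries the ethyl group, a double bond to O5 and a single bond to C4. C4 is the middle carbon of the three-carbon chain C6, C4, C3, and it bears a furan ring, attached through the ring carbon next to the ring oxygen. C4 is double-bonded to C3, and C3 carries a methyl group and O2. O2 is the enol oxygen. Its second bond goes to C7, the carbonyl carbon of the acetyl group, which holds a methyl group and its own carbonyl oxygen. As drawn, C6 and O2 stand on the same side of the double bond between C4 and C3, with the methyl group on C3 opposite C6 and the furan ring opposite O2.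

The acetyl group changes oxygen: O5-C7 forms and O2-C7 breaks. Four bonds of the chain change order in the same step: C6-C4 rises to a double bond, C3-O2 rises to a double bond, O5-C6 drops to a single bond, and C4-C3 drops to a single bond. The ethyl group, the furan ring and the two methyl groups keep their bonds as drawn.

New in the product: an enol ester at C6, where O5 now bears the acetyl group, and a methyl ketone at C3. The ethyl group and the furan ring stand on the same side of the new double bond.

Both barriers count from the reactant at its lowest located minimum, at B3LYP-D3(BJ)/def2-SVP in the gas phase, with geometries and harmonic frequencies of that level; in this class one molecule passes through the saddle point. The energy that vibrations keep at absolute zero, the zero-point energy, differs between starting point and saddle point: that difference is added. In electronic energy 11.6 kcal/mol, with zero-point energy 11.3 kcal/mol: this reaction's correction comes to -0.3 kcal/mol. Four in five of 213 counted reactions of the class show a correction from -0.9 kcal/mol to -0.3 kcal/mol, median -0.5 kcal/mol. Among these reactions a correction of -0.5 kcal/mol brought the electronic barrier to the one with zero-point energy, within a margin of 0.4 kcal/mol, in at least four cases in five. Here: 11.6 kcal/mol less 0.5 kcal/mol leaves 11.1 kcal/mol, against 11.3 kcal/mol computed: 0.2 kcal/mol apart, inside the margin.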